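Two structures define this case, and what can be read off them comes first. In `C[C:2]#[N+:8][CH2-:4]`, C2 bears a methyl group and is drawn with a triple bond to N8, which carries a formal positive charge. The other end of this three-atom unit, C4, is a methylene end with a formal negative charge. In `C/[CH:1]=[CH:9]/CC#N`, the double bond joins C1 and C9. C1 bears a methyl group, and C9 bears a cyanomethyl group, whose cyano carbon stands one methylene away from the double bond.

Each alkene carbon can bond to either end of the three-atom unit, and that gives the fork. Path 1 is `C[C:2]#[N+:8][CH2-:4].C/[CH:1]=[CH:9]/CC#N>>C[C:2]1=[N:8][CH2:4][C@@H:9](CC#N)[C@@H:1]1C`: C2-C1 and C4-C9 form, which joins the two methyl-bearing carbons and gives C9 to the bare methylene end. Path 2 is `C[C:2]#[N+:8][CH2-:4].C/[CH:1]=[CH:9]/CC#N>>C[C:2]1=[N:8][CH2:4][C@@H:1](C)[C@@H:9]1CC#N`: C2-C9 and C4-C1 form, which joins C9 to the methyl-bearing C2 and gives C1 to the methylene end. On either path C1-C9 drops to a single bond and C2-N8 drops from a triple to a double bond. Each product, `C[C:2]1=[N:8][CH2:4][C@@H:9](CC#N)[C@@H:1]1C` on path 1 and `C[C:2]1=[N:8][CH2:4][C@@H:1](C)[C@@H:9]1CC#N` on path 2, is a five-membered ring with one nitrogen atom. On path 1 the ring carbon bonded to C2 bears the methyl group; on path 2 it bears the cyanomethyl group.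

From the structures alone, the forecaster reasoned that C4 would be the electron-rich end of the pair. It reasoned that the choice of path would rest mainly on which alkene carbon accepted C4 better. The forecaster argued that the cyanomethyl group would help C9 carry negative charge while C4 added to C1. Such an attack should pair C4 with the carbon remote from the cyano group, as on path 2. The forecaster expected that path 2 would have the lower barrier.

Unless something else is named, barriers are counted from the separated molecules and given in electronic energy, in the gas phase, at ωB97M-V/def2-TZVP//B3LYP-D3(BJ)/def2-SVP. On the two barriers, the blind forecast that path 2 would have the lower barrier does not hold: the barrier in electronic energy above the separated molecules at ωB97M-V/def2-TZVP//B3LYP-D3(BJ)/def2-SVP in the gas phase on path 1, 5.6 kcal/mol, and that on path 2, 5.9 kcal/mol, are about the same. The barrier in electronic energy above the separated molecules at ωB97M-V/def2-TZVP//B3LYP-D3(BJ)/def2-SVP in the gas phase of path 2 and that of path 1 lie 0.3 kcal/mol apart, which counts as about the same. In the calculation, path 1 and path 2 lie too close to name a winner.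

Next come the saddle points themselves, where the two new bonds of each path can be set side by side. C2-C1 at the transition state of path 1, 2.34 Å, is shorter than C4-C9, 2.58 Å. On the other path, C2-C9 at the transition state of path 2, 2.43 Å, and C4-C1, 2.45 Å, are about the same. The charges are IAO charges and the bond orders are of Wiberg's kind, in the IAO basis, at B3LYP-D3(BJ)/def2-SVP. How far each pair of bonds has come is the next question. At the transition state of path 1, C2-C1 and C4-C9 are about equally far along, and at the transition state of path 2, C4-C1 and C2-C9 are about equally far along. The transition state is early in both paths.

The charges at the two ends of the three-atom unit can be compared across the paths. The charge on C2 at the transition state of path 1, 0.08 e, is more positive than that at the transition state of path 2, 0.04 e, and the charge on C4 at the transition state of path 1, -0.27 e, is more negative than that at the transition state of path 2, -0.24 e. For the alkene carbons, path 1 has a charge of -0.13 e on C1 at the transition state of path 1 and a charge of -0.19 e on C9. Path 2 has a charge of -0.16 e on C9 at the transition state of path 2 and a charge of -0.16 e on C1.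

The two ring products remain to be compared. For these, the reaction energy in electronic energy between the separate, relaxed molecules of the two sides at ωB97M-V/def2-TZVP//B3LYP-D3(BJ)/def2-SVP in the gas phase on path 1, -77.9 kcal/mol, and that on path 2, -77.1 kcal/mol, are about the same. The closing comparison returns to the barriers, now on the footing of the geometries themselves: the barrier in electronic energy above the separated molecules at B3LYP-D3(BJ)/def2-SVP in the gas phase on path 1, 2.7 kcal/mol, and that on path 2, 3.0 kcal/mol, are about the same.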